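In `C[B:6](C)[CH2:8]/[CH:7]=[CH:2]\c1ccc(Br)cc1>>C[B:6](C)[C@@H:2](c1ccc(Br)cc1)[CH:7]=[CH2:8]` the bond B6-C2 has to form and the bond B6-C8 has to break. On the left, boron B6 carries two methyl groups and is bound to the methylene carbon C8; C8 is joined to C7, and C7 is joined to C2 by a double bond; C2 bears a para-bromophenyl ring. On the right, B6 is bound to C2, which holds the ring, the boron and one hydrogen, and the chain ends in a terminal methylene group at C8. The double bond changes place as drawn: C8-C7 rises to a double bond and C7-C2 drops to a single bond. The step drawn here, read from left to right, is a 1,3-borotropic shift of an allylboron compound.

The geometries come from one level. The saddle point of this step and the minima on both sides were optimised at B3LYP-D3(BJ)/def2-SVP, and every other level named below is a single point on those geometries. Two questions stand open. How high is the barrier for carrying boron from C8 to C2, and how far does that number differ from level to level? And how do the two sides of the drawn reaction stand to each other in energy at each level?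

Energies are given in electronic energy at B3LYP-D3(BJ)/def2-SVP in the gas phase, unless something else is named, and a barrier is counted from the reactant at its lowest located minimum. The shifts come before the barriers. Take ωB97X-D/def2-SVP to begin with, a change of functional on the same basis set. What does this single point do to the barrier of the step? Set against B3LYP-D3(BJ)/def2-SVP, ωB97X-D/def2-SVP//B3LYP-D3(BJ)/def2-SVP lowers the barrier, counted from the reactant at its lowest located minimum, by 3.0 kcal/mol, both in electronic energy in the gas phase.

The remaining level keeps that functional and takes a different basis set. What does a single point there do to the same barrier? Set against B3LYP-D3(BJ)/def2-SVP, ωB97X-D/def2-TZVP//B3LYP-D3(BJ)/def2-SVP lowers the barrier, counted from the reactant at its lowest located minimum, by 1.5 kcal/mol, both in electronic energy in the gas phase.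

With both shifts told, the barriers themselves can stand in a row, in the same order of levels, beginning from the geometry's own level. What is the height of the barrier at each of the three? With the saddle point and the minima on both sides kept as optimised at B3LYP-D3(BJ)/def2-SVP, the barrier in electronic energy above the reactant at its lowest located minimum in the gas phase comes to 16.8 kcal/mol at B3LYP-D3(BJ)/def2-SVP, 13.8 kcal/mol at ωB97X-D/def2-SVP and 15.2 kcal/mol at ωB97X-D/def2-TZVP.

That leaves the two ends of the step, boron on C8 and boron on C2. What energy lies between them at each level? The calculation gives a reaction energy in electronic energy between the separate, relaxed molecules of the two sides at B3LYP-D3(BJ)/def2-SVP in the gas phase that comes to 4.7 kcal/mol. Next comes a reaction energy in electronic energy between the separate, relaxed molecules of the two sides at ωB97X-D/def2-SVP//B3LYP-D3(BJ)/def2-SVP in the gas phase that comes to 4.0 kcal/mol. Then comes a reaction energy in electronic energy between the separate, relaxed molecules of the two sides at ωB97X-D/def2-TZVP//B3LYP-D3(BJ)/def2-SVP in the gas phase that comes to 3.7 kcal/mol.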